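In `[CH:2]#[N+:4][O-:8].C=CC(=O)[CH:1]=[CH2:3]>>C=CC(=O)[C@@H:1]1[CH:2]=[N:4][O:8][CH2:3]1` two bonds have to be made, C2-C1 and O8-C3, and none has to be broken outright. C2-N4 drops from a triple bond to a double bond, and C1-C3 drops to a single bond.

The left-hand partner is a nitrile oxide with one hydrogen on C2. N4 bears a formal plus charge and O8 a formal minus charge. C2, N4 and O8 make a chain of three atoms, and the new bonds form at its two ends, C2 and O8.

The right-hand partner is divinyl ketone, a carbonyl group with a vinyl group on each side. The two vinyl groups are identical as drawn, so it does not matter which one reacts. The labels put the reaction on C1, the carbon next to the carbonyl, and on C3, the methylene end. C2 bonds to C1 and O8 bonds to C3, and that orientation places the ketone side chain on the ring carbon beside C2.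

The product as drawn is a five-membered ring, an isoxazoline, running C1, C2, N4, O8, C3 and back to C1. The formal charges are gone from N4 and O8. C1 now carries four different groups, so it is a stereocentre, and the product is drawn as one hand. All of these changes belong to the same step. At the saddle point the reacting atoms form a ring of five atoms, and the carbonyl group is s-cis to the reacting C1-C3 double bond.

How high is the barrier for this step?

Energies are electronic, at B3LYP-D3(BJ)/def2-SVP; the barrier is counted from the complex of the two partners; each number in a solvent rests on single points at the gas-phase geometries and is set against the gas phase; 0.5 kcal/mol or less counts as about the same.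

The calculation gives this step a barrier of 16.9 kcal/mol in the gas phase.

C2 keeps its hydrogen on both sides of the arrow.

In the conductor-like model acetonitrile lowers the barrier by 1.1 kcal/mol and toluene lowers it by 0.5 kcal/mol: the second counts as about the same as in the gas phase.

C3 stays a methylene carbon in the product, now tied to O8.

In SMD acetonitrile lowers the barrier by 2.1 kcal/mol and toluene lowers it by 0.9 kcal/mol.

The acryloyl group on C1 comes through the step with its own double bond intact.

The two continuum models part most for acetonitrile: SMD gives a barrier 1.0 kcal/mol lower than the conductor-like model.

Charges are IAO charges.

The labelled atoms are C2, N4 and O8 of the nitrile oxide and C1 and C3 of the reacting vinyl group: C2-C1 and O8-C3 form, C2-N4 drops to a double bond, C1-C3 drops to a single bond, and N4-O8 is drawn single on both sides.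

The labelled atoms bear 0.24 e less charge, whatever its sign, at the transition state than at the reactant end of the path.

In every 100 steps computed alike whose labelled atoms bear over 0.10 e less charge, signs aside, at the transition state, acetonitrile in the conductor-like model lowers the barrier in 31, raises it in 32 and leaves it about the same in 37: this step belongs to the 31 with the lower barrier; in SMD acetonitrile lowers this step's barrier.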